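How high is the barrier when the allyl group of `[CH2:1]=[CH:13][CH2:6][O:5][c:11]1[cH:8][cH:10][c:2](-c2cccnc2)[cH:3][cH:12]1` passes from oxygen to the ring, and how much does that number depend on the level of theory?

Let us begin with the drawing, before any energy. The central ring carries two groups para to one another: a pyridine ring on C2 and the oxygen O5 on C11. O5 holds the allyl chain, which runs through C6 and C13 to C1, its methylene end. Beside C11 stands C8, a ring carbon with one hydrogen. Now compare the product, `[CH2:6]=[CH:13][CH2:1][C@@H:8]1[CH:10]=[C:2](c2cccnc2)[CH:3]=[CH:12][C:11]1=[O:5]`. There C1 is bonded to C8, and O5 is a carbonyl oxygen on C11. So C8-C1 forms and O5-C6 breaks, both in the same step. C6-C13 rises to a double bond, and C13-C1 drops to a single bond. In the six-membered ring, C11-O5 gains double-bond character outside the ring, while C10-C2 and C3-C12 rise to double bonds.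

The saddle point and the minima on both sides were optimised at B3LYP-D3(BJ)/def2-SVP. At that saddle point, six of the ten labelled atoms form a ring with a chair shape, and a bond that changes lies outside it. The other two levels are single points on those geometries. So there are two open questions for each level: how high is the barrier, and what is the reaction energy?

What follows is electronic energy at B3LYP-D3(BJ)/def2-SVP in the gas phase wherever nothing else is named, with each barrier counted from the reactant at its lowest located minimum. The step has a barrier in electronic energy above the reactant at its lowest located minimum at B3LYP-D3(BJ)/def2-SVP in the gas phase that comes to 34.9 kcal/mol. Beside it stands a reaction energy of 11.5 kcal/mol in electronic energy between the separate, relaxed molecules of the two sides at B3LYP-D3(BJ)/def2-SVP in the gas phase.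

Now take B3LYP/def2-SVP, the second of the three levels. Here the step has a barrier in electronic energy above the reactant at its lowest located minimum at B3LYP/def2-SVP//B3LYP-D3(BJ)/def2-SVP in the gas phase that comes to 38.3 kcal/mol. Beside it stands a reaction energy of 12.8 kcal/mol in electronic energy between the separate, relaxed molecules of the two sides at B3LYP/def2-SVP//B3LYP-D3(BJ)/def2-SVP in the gas phase. What is the shift against the level of the geometry? In electronic energy in the gas phase, the change from B3LYP-D3(BJ)/def2-SVP to B3LYP/def2-SVP//B3LYP-D3(BJ)/def2-SVP raises the barrier, counted from the reactant at its lowest located minimum, by 3.3 kcal/mol.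

The third level comes next. For this one, the step has a barrier in electronic energy above the reactant at its lowest located minimum at ωB97X-D/def2-SVP//B3LYP-D3(BJ)/def2-SVP in the gas phase that comes to 42.9 kcal/mol. Its companion is a reaction energy of 10.1 kcal/mol in electronic energy between the separate, relaxed molecules of the two sides at ωB97X-D/def2-SVP//B3LYP-D3(BJ)/def2-SVP in the gas phase. And the shift for this level? In electronic energy in the gas phase, the change from B3LYP-D3(BJ)/def2-SVP to ωB97X-D/def2-SVP//B3LYP-D3(BJ)/def2-SVP raises the barrier, counted from the reactant at its lowest located minimum, by 7.9 kcal/mol.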